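Read as drawn, `CO[C@H:9]1[C:8](=O)[CH:3]=[C:1]1c1cccc(F)c1` is a four-membered ring, and each of its carbons has its own surroundings: C9 bears a methoxy group and a hydrogen, C8 is the carbonyl carbon, C3 bears a hydrogen, and C1 bears a fluorophenyl group. The step as drawn is `CO[C@H:9]1[C:8](=O)[CH:3]=[C:1]1c1cccc(F)c1>>CO/[CH:9]=[C:1](\c1cccc(F)c1)[CH:3]=[C:8]=O`. As drawn, from left to right, this step is an electrocyclic ring opening of a cyclobutenone to a vinylketene. C8-C9 breaks, and the ring is open. C8-C3 rises to a double bond, C1-C9 rises to a double bond, and C3-C1 drops to a single bond. In the product the methoxy group remains on C9, the fluorophenyl group remains on C1, and C8 holds its oxygen at the end of the chain.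

The saddle point for this change and the minima on both sides were optimised at B3LYP-D3(BJ)/def2-SVP; each other level here is a single point on those geometries. How high is the barrier at that level? What do the other two levels give for this saddle point? And on which side of zero does the reaction energy lie at each level? What follows is electronic energy at B3LYP-D3(BJ)/def2-SVP in the gas phase wherever nothing else is named, with each barrier counted from the reactant at its lowest located minimum.

The step faces a 21.8 kcal/mol barrier in electronic energy above the reactant at its lowest located minimum at B3LYP-D3(BJ)/def2-SVP in the gas phase. The first single point gives a 23.0 kcal/mol barrier in electronic energy above the reactant at its lowest located minimum at PBE0-D3(BJ)/def2-TZVP//B3LYP-D3(BJ)/def2-SVP in the gas phase. The second comes to a 26.8 kcal/mol barrier in electronic energy above the reactant at its lowest located minimum at ωB97X-D/def2-SVP//B3LYP-D3(BJ)/def2-SVP in the gas phase.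

Now the reaction energies, which relate the cyclic reactant to the open product. The step carries a -1.1 kcal/mol reaction energy in electronic energy between the separate, relaxed molecules of the two sides at B3LYP-D3(BJ)/def2-SVP in the gas phase. The first single point brings a 1.8 kcal/mol reaction energy in electronic energy between the separate, relaxed molecules of the two sides at PBE0-D3(BJ)/def2-TZVP//B3LYP-D3(BJ)/def2-SVP in the gas phase. The second brings a 2.7 kcal/mol reaction energy in electronic energy between the separate, relaxed molecules of the two sides at ωB97X-D/def2-SVP//B3LYP-D3(BJ)/def2-SVP in the gas phase.

How far does each single-point barrier lie from the one at the level of the geometry? Taking the levels in the order already used, set against B3LYP-D3(BJ)/def2-SVP, PBE0-D3(BJ)/def2-TZVP//B3LYP-D3(BJ)/def2-SVP raises the barrier, counted from the reactant at its lowest located minimum, by 1.2 kcal/mol, both in electronic energy in the gas phase. For the remaining level, set against B3LYP-D3(BJ)/def2-SVP, ωB97X-D/def2-SVP//B3LYP-D3(BJ)/def2-SVP raises the barrier, counted from the reactant at its lowest located minimum, by 5.0 kcal/mol, both in electronic energy in the gas phase.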